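`C/C=[C:5](C)\[N:9]=[C:2](\C)[NH:1]O`

Start with the ring of four reacting atoms at the saddle point: N1, C2, N9 and C5. Where do you find them in the drawing? Here is the step: `C/C=[C:5](C)\[N:9]=[C:2](\C)[NH:1]O>>C[C:2]#[N:9].C/C=[C:5](/C)[NH:1]O`. The steps classed with this one are steps that start from one molecule, taken from a public data set and computed anew; they share one pattern of bonds with it: a carbon-nitrogen bond forms, two carbon-nitrogen bonds break and a carbon-nitrogen double bond becomes a triple bond. Membership goes by the changing bonds and by which of them share an atom, not by what else the molecule bears; the largest member has 9 non-hydrogen atoms.

Take the reactant atom by atom, and you have one open-chain molecule. What does C2 carry? A methyl group, a double bond to N9 and a single bond to N1. N1 bears one hydrogen and a hydroxyl group. N9 carries nothing beyond C2 and C5. And C5? It bears a methyl group and a double bond to a carbon that carries one hydrogen and a methyl group, which makes C5 an alkene carbon joined directly to nitrogen. Now the four changes. N1-C5 forms. C5-N9 breaks, and N1-C2 breaks. C2-N9 rises to a triple bond. What do you get? Two molecules. The new triple bond makes C2 and N9 the nitrile of acetonitrile, and the new bond N1-C5 puts the hydroxylamine nitrogen, with its hydrogen and hydroxyl group, on the alkene carbon.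

Measured from the minimum at the reactant end of the path, the two barriers share one level, B3LYP-D3(BJ)/def2-SVP in the gas phase, which also gave geometries and harmonic frequencies; in this class one molecule passes through the saddle point. To the electronic barrier is added the change in zero-point energy, the energy that a molecule's vibrations keep even at absolute zero. In electronic energy the barrier is 80.3 kcal/mol, with zero-point energy 77.6 kcal/mol: this step's correction comes to -2.7 kcal/mol. -2.2 kcal/mol is the median correction over 36 of the class's steps, and -2.9 kcal/mol to -1.9 kcal/mol holds four in five of them; the step told here lies inside that range. For a further step of the class: its electronic barrier less 2.2 kcal/mol, margin 0.7 kcal/mol: enough in at least four of five counted steps. For this step the median correction gives 78.1 kcal/mol, the computed barrier 77.6 kcal/mol: a gap of 0.5 kcal/mol, inside the margin.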